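I start at the reactant end of the path, where every bond stands as drawn. The reaction is `CC(C)[O-:3].CC(C)[CH2:5][Br:2]>>CC(C)[O:3][CH2:5]C(C)C.[Br-:2]`. I take the left side one partner at a time. One partner is `CC(C)[O-:3]`. Its O3 carries the formal negative charge, and O3 is joined to a single carbon, which bears two methyl groups. That settles the anion. The other partner is `CC(C)[CH2:5][Br:2]`. Its C5 is a methylene carbon, bonded to Br2 and to a carbon that bears two methyl groups. This partner has no formal charge. That settles the neutral side. As drawn, from left to right, this step is a bimolecular nucleophilic substitution of an alkyl halide by an anion.

Now the right side. In `CC(C)[O:3][CH2:5]C(C)C`, O3 has two carbon neighbours, and C5 is one of them. Br2 stands alone as `[Br-:2]` and holds the negative charge. I note the charge on both sides: one negative charge on the left, one on the right. Then I compare the two sides atom by atom. O3-C5 forms. C5-Br2 breaks. I find no other change in the drawing, and the carbon skeletons stay as they are. That makes my list: two bonds, one new and one lost, both at C5. I commit to that list and move on. Along the path the bonds change in one stage.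

I fix my measures now. The setting, unless another is named: electronic energy, B3LYP-D3(BJ)/ma-def2-SVP (with p functions on hydrogen), a conductor-like polarizable continuum model of acetonitrile, with a barrier measured from the complex of the two partners; the geometries were optimised in that medium too. Bond orders are Wiberg bond orders in the IAO basis.

I walk forward and look at O3 and C5, then at C5 and Br2. 25% into the stretch of the path in which the bonds change, the electronic energy at B3LYP-D3(BJ)/ma-def2-SVP (with p functions on hydrogen) in a conductor-like polarizable continuum model of acetonitrile stands at 6.9 kcal/mol above the complex of the two partners; O3-C5 is 2.51 Å long (bond order 0.14), C5-Br2 is 2.26 Å long (0.70).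

Where does the transition state lie for O3-C5 and C5-Br2? The transition state comes at 35% of the stretch of the path in which the bonds change. How high is the transition state for the exchange at C5? The calculation gives a barrier that comes to 7.6 kcal/mol above the complex of the two partners, in electronic energy at B3LYP-D3(BJ)/ma-def2-SVP (with p functions on hydrogen) in a conductor-like polarizable continuum model of acetonitrile. Computed once more on the same geometry, the transition state at C5 carries a barrier that comes to 9.2 kcal/mol above the complex of the two partners, in electronic energy at ωB97M-V/def2-TZVP//B3LYP-D3(BJ)/ma-def2-SVP (with p functions on hydrogen) in a conductor-like polarizable continuum model of acetonitrile. How far have O3-C5 and C5-Br2 changed at the transition state? At the transition state the two forming and breaking bonds stand, on average, at 32% of their change in bond order; under 40% counts as early and over 60% as late, so it is early; the per cent of the stretch measures something else, the place on the way.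

I walk on and look at O3-C5 and C5-Br2 again. 96% into the stretch of the path in which the bonds change, the electronic energy at B3LYP-D3(BJ)/ma-def2-SVP (with p functions on hydrogen) in a conductor-like polarizable continuum model of acetonitrile stands at 27.0 kcal/mol below the complex of the two partners; O3-C5 is 1.59 Å long (bond order 0.86), C5-Br2 is 2.96 Å long (0.04).

From the point at 96% of that stretch the energy has 22.5 kcal/mol yet to fall to the minimum at the product end of the path. The path as a whole has a -49.5 kcal/mol reaction energy between the minima at the two ends of the path, in electronic energy at B3LYP-D3(BJ)/ma-def2-SVP (with p functions on hydrogen) in a conductor-like polarizable continuum model of acetonitrile.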